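How far have the two new ring bonds come when this pair reaches its transition state? I start with the drawing and nothing else: `CCC(=O)[C:5]#[N+:1][N-:9]C.COC(=O)[C:7]#[N:3]>>CCC(=O)[c:5]1[n:1][n:9](C)[c:7](C(=O)OC)[n:3]1`. As drawn, from left to right, this step is a 1,3-dipolar cycloaddition of a nitrile imine to a cyano group. Partner A is `CCC(=O)[C:5]#[N+:1][N-:9]C`, which bears N1, C5 and N9, and partner B is `COC(=O)[C:7]#[N:3]`, which bears N3 and C7.

I go through partner A atom by atom. C5 is triply bonded to N1, and N1 is bonded to N9. C5 also carries a ketone group with an ethyl chain. N9 carries a methyl group and the formal negative charge. N1 carries the formal positive charge. Now partner B. C7 is triply bonded to N3, and C7 carries the methyl ester group.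

Next, the bonds. Two bonds form: C5-N3 and N9-C7. N1 forms no new bond and stays between C5 and N9. The drawn product holds one ring of five atoms.

Questions stay open. Are the two new bonds equally advanced at the transition state? How much of each triple bond is left there? Which partner sends charge to which? Which partner pays for the bending?

I take the lengths now. The optimised saddle point has 2.15 Å for C5-N3 and 2.23 Å for N9-C7 at the transition state. The yardstick is the finished ring, with C5-N3 measuring 1.36 Å at the product end of the path and N9-C7 measuring 1.37 Å.

Bond orders come next. The charges are IAO charges and the bond orders are of Wiberg's kind, in the IAO basis, at B3LYP-D3(BJ)/def2-SVP. I read a bond order of 0.26 for C5-N3 at the transition state and a bond order of 0.21 for N9-C7. For the triple bonds of the drawing I read a bond order of 2.01 for C5-N1 and a bond order of 2.61 for N3-C7. At the transition state, C5-N3 and N9-C7 are about equally far along. The two forming bonds have made 18% of their change in bond order on average at the transition state. Where does that place the saddle point on the path? This is an early transition state. Is the change spread over several stages? Along the path the bonds change in one stage.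

Which partner gives electrons? I check the charge of each whole partner. Partner A has given up 0.11 e of charge at the transition state, and partner B has taken up 0.11 e of charge at the transition state. Do the frontier orbitals point the same way? The gap from the HOMO of partner B to the LUMO of partner A at B3LYP-D3(BJ)/def2-SVP, 7.4 eV, is larger than the gap from the HOMO of partner A to the LUMO of partner B at B3LYP-D3(BJ)/def2-SVP, 4.4 eV.

Now I turn to energies. Unless something else is named, an energy here is an electronic energy at PBE0-D3(BJ)/def2-SVP on geometries from B3LYP-D3(BJ)/def2-SVP in the gas phase and a barrier is counted from the complex of the two partners. What does it cost to bend each partner into shape? The electronic distortion energy of partner B at B3LYP-D3(BJ)/def2-SVP in the gas phase, 2.7 kcal/mol, is smaller than that of partner A, 15.2 kcal/mol. What do the bent partners get back from each other? The calculation finds an electronic interaction energy of -17.5 kcal/mol between the two distorted partners at the transition state at B3LYP-D3(BJ)/def2-SVP in the gas phase.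

How high is the climb? It comes out as a barrier of 9.5 kcal/mol above the complex of the two partners, in electronic energy at PBE0-D3(BJ)/def2-SVP//B3LYP-D3(BJ)/def2-SVP in the gas phase. Where does the step end? It ends with a -90.5 kcal/mol reaction energy between the minima at the two ends of the path, in electronic energy at PBE0-D3(BJ)/def2-SVP//B3LYP-D3(BJ)/def2-SVP in the gas phase. For steps of this kind the more reliable ωB97M-V/def2-TZVP puts the reaction energy about 7 kcal/mol higher than PBE0-D3(BJ)/def2-SVP does, which would make it about -84 kcal/mol for this step.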